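In `C[C@:9]1(CC#N)[CH:5]=[CH:7][O:3]1` the ring carbon C9 bears a methyl group and a cyanomethyl group, and its two ring bonds run to O3 and C5. The step as drawn is `C[C@:9]1(CC#N)[CH:5]=[CH:7][O:3]1>>C/[C:9](CC#N)=[CH:5]\[CH:7]=[O:3]`. The step drawn here, read from left to right, is a four-electron ring opening of a 2H-oxete. The ring of the reactant has four members: O3, C7, C5 and C9. C5 and C7 each carry one hydrogen and are joined by the only double bond of the ring. O3 links C7 to the saturated carbon C9. The cyano group stands one methylene carbon away from C9, and none of its bonds is among those that change. The methyl group also keeps all its bonds. C9 is the one stereocentre of the reactant, and it is drawn with a defined configuration.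

Four bonds change in this step. O3-C9 breaks, and the ring is lost with it. O3-C7 rises to a double bond, C5-C9 rises to a double bond, and C7-C5 drops to a single bond. No pair of atoms that was unbonded in the reactant becomes bonded. The product `C/[C:9](=[CH:5]\[CH:7]=[O:3])CC#N` is an open chain with a carbonyl group at C7, where O3 is now the carbonyl oxygen and the hydrogen remains, and a new carbon-carbon double bond between C5 and C9. C9 now bears the methyl and cyanomethyl groups on a trigonal carbon and is no longer a stereocentre. As drawn, the methyl group and C7 stand cis across the new double bond.

Geometries from B3LYP-D3(BJ)/def2-SVP; on them electronic energies in the gas phase, barriers from the reactant at its lowest located minimum. At M06-2X/def2-TZVP this step's barrier is 33.8 kcal/mol, at ωB97M-V/def2-TZVP 31.0 kcal/mol: a move by -2.8 kcal/mol. For that change the class's median is -2.7 kcal/mol over 206 steps computed alike; eight of ten lie between -3.1 kcal/mol and -2.3 kcal/mol; this step lies inside that span. What to allow for on a next step of this class computed alike: 0.4 kcal/mol around the barrier at M06-2X/def2-TZVP with the class's median added, as in eight of ten or more of these steps. Tried on this step: 31.1 kcal/mol expected, 31.0 kcal/mol found at ωB97M-V/def2-TZVP: off by 0.1 kcal/mol, inside the allowance.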